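I start from the drawing and the bonds it demands: `CC(C)(C)[C:2]#[N+:3][CH-:7]/[C:8](C(F)(F)F)=[N:1]/C>>CC(C)(C)[c:2]1[n:1](C)[c:8](C(F)(F)F)[cH:7][n:3]1`. As drawn, C2-N1 forms and nothing breaks. That settles the new bond. Now the other bonds in the chain. Written with localised bonds, the product ring has C8-N1 dropped to a single bond. C7-C8 rises to a double bond. C2-N3 drops to a double bond.

The step drawn here, read from left to right, is a ring closure of a C-imidoyl nitrile ylide to an imidazole.

Now I go through the neighbours, atom by atom. C2 carries the tert-butyl group and is triply bonded to N3. N3 is formally positive. C7 is formally negative and bears one hydrogen. C8 carries the trifluoromethyl group. N1 carries the methyl group and is doubly bonded to C8. The chain runs C2, N3, C7, C8, N1, and its two ends are the atoms that join. The product has a five-membered ring.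

I write down what is open. How wide is the gap between the two ends at the transition state? How far have the bonds moved there? Do the two ends change their charge on the way in? How high is the climb, and where does the step end?

I take the gap. The calculation finds C2-N1 at 2.70 Å at the transition state, and then C2-N1 at 1.38 Å at the product end of the path.

Next, the bonds of the chain, one by one. By bond order is meant the Wiberg bond order in the IAO basis, by charge the IAO charge, at B3LYP-D3(BJ)/def2-SVP. I read C2-N1 with a bond order of 0.17 at the transition state and C8-N1 with a bond order of 1.70. Beside them stand C7-C8 with a bond order of 1.17 and C2-N3 with a bond order of 2.15. For the new bond I can put a figure on the progress: C2-N1 has made 6% of its change in bond order. The transition state is early.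

Now the charges on the two ends. The computed structure has 0.04 e on C2 at the reactant end of the path and -0.31 e on N1. Then comes 0.10 e on C2 at the transition state and -0.32 e on N1.

That leaves the energies, and I need a convention for them. Unless something else is named, an energy here is a free energy (harmonic, 1 atm) at ωB97M-V/def2-TZVP on geometries from B3LYP-D3(BJ)/def2-SVP in the gas phase and a barrier is counted from the minimum at the reactant end of the path. How high is the climb? It comes out as a barrier that comes to 1.1 kcal/mol in free energy (harmonic, 1 atm) above the minimum at the reactant end of the path at ωB97M-V/def2-TZVP//B3LYP-D3(BJ)/def2-SVP in the gas phase. And where does the step end? The imidazole lies at the end of the path, with a -61.8 kcal/mol reaction energy in free energy (harmonic, 1 atm) between the minima at the two ends of the path at ωB97M-V/def2-TZVP//B3LYP-D3(BJ)/def2-SVP in the gas phase.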